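The question is which bonds change in `N#C[C@@H:6]1[C:3](=O)[CH:1]=[C:5]1Oc1ccccc1>>N#C/[CH:6]=[C:5](/Oc1ccccc1)[CH:1]=[C:3]=O`, and how high the barrier of this step is.

One bond has to be broken, C3-C6, and no new bond has to be made between atoms that were apart. The other changes are changes of order: C3-C1 rises to a double bond, C5-C6 rises to a double bond, and C1-C5 drops to a single bond.

The reactant `N#C[C@@H:6]1[C:3](=O)[CH:1]=[C:5]1Oc1ccccc1` holds a four-membered ring of carbons. C3 bears the carbonyl oxygen, C1 bears one hydrogen and is double-bonded to C5, C5 bears the phenoxy group, and C6 bears the cyano group and one hydrogen. C6 is bonded to both C3 and C5, and this closes the ring; C6 is also the stereocentre of the drawing.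

Electron pairs on the drawing give the whole change. The pair of C3-C6 moves into C5-C6, and the pi pair of C1-C5 moves into C3-C1. Neighbours in the ring stay neighbours in the chain: C6 to C5, C5 to C1, C1 to C3. The one pair of atoms that parts is C3 and C6.

The product `N#C/[CH:6]=[C:5](\[CH:1]=[C:3]=O)Oc1ccccc1` is an open chain that runs from the cyano group through C6, C5 and C1 to C3 and ends at the oxygen. C3 now carries two double bonds, one to C1 and one to oxygen: a ketene. C5 and C6 are joined by a double bond, with the phenoxy group on C5 and the cyano group on C6 on opposite sides of it as drawn, and the stereocentre is gone. No atom enters or leaves, so reactant and product are isomers. The phenyl ring and the cyano triple bond stand outside the change.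

How high is the barrier to this opening?

Energies are electronic, at B3LYP-D3(BJ)/def2-SVP; the barrier is counted from the minimum at the reactant end of the path; each number in a solvent rests on single points at the gas-phase geometries and is set against the gas phase; 0.5 kcal/mol or less counts as about the same. The calculation gives a barrier of 18.1 kcal/mol in the gas phase for this step. For acetonitrile, the conductor-like model leaves the barrier unchanged to the tenth of a kcal/mol; SMD raises it by 0.3 kcal/mol: both count as about the same as in the gas phase. For toluene, the conductor-like model leaves the barrier unchanged to the tenth of a kcal/mol; SMD raises it by 0.5 kcal/mol: both count as about the same as in the gas phase. In the conductor-like model the barrier comes out about the same in acetonitrile and in toluene: 0.0 kcal/mol apart. Charges are IAO charges. The labelled atoms are C1, C3, C5 and C6, the carbons of the drawn ring; at them C3-C6 breaks, C3-C1 and C5-C6 rise to double bonds, and C1-C5 drops to a single bond. At the transition state the labelled atoms bear 0.24 e more charge, signs aside, than at the reactant end of the path. Take 100 steps computed alike whose labelled atoms bear over 0.10 e more charge, signs aside, at the transition state: acetonitrile in the conductor-like model lowers the barrier in 64 of them, leaves it about the same in 20 and raises it in 16; this step is among the 20 with about the same barrier; in SMD acetonitrile leaves this step's barrier about the same.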